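`C1CC1[N+:7](=[CH2:3])[O-:1].FC(F)(F)[N:8]=[CH2:5]`

You have two bonds to make, C3-C5 and O1-N8, and no bond to break outright, in `C1CC1[N+:7](=[CH2:3])[O-:1].FC(F)(F)[N:8]=[CH2:5]>>FC(F)(F)[N:8]1[O:1][N:7](C2CC2)[CH2:3][CH2:5]1`. As drawn, from left to right, this step is a 1,3-dipolar cycloaddition of a nitrone to an imine. This way round is one of two ways in which these two partners could add; calculation alone does not settle which way such partners take in an experiment. What is each molecule? The nitrone has a nitrogen, N7, with a formal positive charge. N7 carries a cyclopropyl group, a double bond to the methylene carbon C3, and O1, which has the formal negative charge. The imine has a methylene carbon, C5, double-bonded to N8, and N8 carries the trifluoromethyl group. And the two double bonds? C3-N7 drops to a single bond, and C5-N8 drops to a single bond. What is new in the product? It has a ring of five atoms, with O1 between N7 and N8, and no formal charge remains on N7 or O1. At the saddle point the reacting atoms form a ring of five atoms, in the endo shape: the trifluoromethyl group on N8 points to the side of N7. The geometries come from B3LYP-D3(BJ)/def2-SVP; the barriers, electronic energies in the gas phase, count from the separated molecules. 8.7 kcal/mol at B3LYP-D3(BJ)/def2-SVP, 16.8 kcal/mol at ωB97M-V/def2-TZVP: this step's barrier moves by +8.1 kcal/mol between the two. Eight of ten of the 65 steps of its class computed alike show a move between +2.1 kcal/mol and +4.5 kcal/mol, with a median of +3.3 kcal/mol: this step lies over the upper end of that span. The barrier at B3LYP-D3(BJ)/def2-SVP with the class's median added came within 1.2 kcal/mol of the barrier at ωB97M-V/def2-TZVP in eight of ten or more of these steps: allow for as much on a next step of the class. Left as it stands, this step's 8.7 kcal/mol at B3LYP-D3(BJ)/def2-SVP lies 8.1 kcal/mol from its barrier at ωB97M-V/def2-TZVP; the class's median added gives a sum of 12.0 kcal/mol, 4.8 kcal/mol away: outside the allowance. This step is not among the 65 steps counted.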